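`Clc1cccc[c:6]1[N+:9]#[C-:7]`

Two bonds are at stake, C6-C7 to be made and C6-N9 to be broken, and you read them off the reaction as drawn: `Clc1cccc[c:6]1[N+:9]#[C-:7]>>Clc1cccc[c:6]1[C:7]#[N:9]`. As drawn, from left to right, this step is a rearrangement of an isocyanide to a nitrile.

Take the reactant piece by piece. What is this molecule? It is a benzene ring with two neighbouring substituents: a chlorine atom on one ring carbon and, on the ring carbon next to it, C6, the isocyano group. Which atom of that group touches the ring? N9 does. N9 carries a formal positive charge and is joined by a triple bond to C7, the terminal carbon, which carries a formal negative charge. C7 has no other neighbour in the drawing.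

What sits around the reacting atoms? C6 is a ring carbon with two ring neighbours, and one of them holds the chlorine. That chlorine stays on its carbon on both sides of the arrow, and the other ring carbons keep their hydrogens. The ring keeps its six atoms. Reactant and product are isomers: nothing enters and nothing leaves. Between C7 and N9 a triple bond is drawn on both sides of the arrow, and you count that link as neither made nor broken.

What is new in the product? The new bond is C6-C7. Both formal charges of the reactant are gone. C6 now bears the cyano group through C7, and N9 stands at the free end, bonded to C7 alone.

The geometries come from B3LYP-D3(BJ)/def2-SVP; the barriers, electronic energies in the gas phase, count from the reactant at its lowest located minimum. At B3LYP-D3(BJ)/def2-SVP this step's barrier is 41.9 kcal/mol, at B3LYP-D3(BJ)/def2-TZVP 39.5 kcal/mol: a move by -2.4 kcal/mol. The class's own record, 192 steps computed alike: a median move of -2.8 kcal/mol, eight of ten from -3.4 kcal/mol to -2.5 kcal/mol: this step lies over the upper end of that span. For a next step of this class computed alike: add the class's median to the barrier at B3LYP-D3(BJ)/def2-SVP and allow for 0.6 kcal/mol: so near the sum came to the barrier at B3LYP-D3(BJ)/def2-TZVP in eight of ten or more of these steps. For this step too the sum came within the allowance: 39.1 kcal/mol, 0.4 kcal/mol from its barrier at B3LYP-D3(BJ)/def2-TZVP.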